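The reaction as drawn is `O=C[C:1]([CH2:9][CH2:6][CH:4]=[CH2:7])=[CH2:5]>>O=C[C:1](=[CH2:9])[CH2:5][CH2:7][CH:4]=[CH2:6]`. Read from the structures, the one group other than hydrogen on the reacting atoms is the aldehyde group, and it sits on C1. As drawn, from left to right, this step is a Cope rearrangement.

Stripped of its labels the reactant is `C=CCCC(=C)C=O`, and stripped of its labels the product is `C=CCCC(=C)C=O`: the two ends of the step share one constitution, and the labels alone tell them apart. The reactant is an open chain of six carbons, C5, C1, C9, C6, C4 and C7 in that sequence, with a double bond at each end of the chain and two methylene links, C9 and C6, in its middle. Those six carbons are the reacting atoms. The aldehyde carbon is a seventh carbon, attached to the chain at C1 and carrying the oxygen. C5 and C7 are terminal methylene carbons, C4 bears one hydrogen, and C1 bears the aldehyde group. C1 is thus the one atom of the six with a carbon substituent outside the chain, and it is a carbon of a double bond in the reactant and in the product alike.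

One bond forms and one breaks. C7-C5 forms, joining the two ends of the chain, and C6-C9 breaks, cutting the chain at its centre. The double bonds change place: C1-C5 drops to a single bond and C7-C4 drops to a single bond, and C9-C1 rises to a double bond and C4-C6 rises to a double bond. The six atoms fall into two units of three carbons, C5, C1, C9 and C7, C4, C6, with C1 and C4 as their central atoms. The bond that forms links one end of each unit, and the bond that breaks links the other end of each unit. The aldehyde group therefore stands on a central atom, directly next to C5 and C9; the other central atom, C4, carries a hydrogen and stands next to C7 and C6. The four end atoms, C5, C7, C6 and C9, each carry two hydrogens in the reactant and in the product, and no other group.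

In the product C1 bears the aldehyde group, with a double bond to C9 and a single bond to C5. The chain now reads C9, C1, C5, C7, C4, C6, with C9 and C6 as its terminal methylene carbons and C5 and C7 as its methylene links. At the saddle point the reacting atoms form a ring of six atoms, in a chair.

Counted from the minimum at the reactant end of the path, the energies are electronic, at B3LYP-D3(BJ)/def2-SVP in the gas phase; how far a bond has come is measured by the share made of its change in Wiberg bond order from end to end of the path. This step's barrier is 27.9 kcal/mol and its reaction energy +3.4 kcal/mol. At the saddle point C7-C5 measures 1.77 Å (bond order 0.70) and C6-C9 measures 1.81 Å (bond order 0.65). On the mean the two forming and breaking bonds have come 53% of their way at the saddle point; the 509 steps of its class computed alike show a median of 49%, eight of ten between 47% and 53%: this step lies at the upper edge of that span, within a point of its end. Cut in two at their median reaction energy, -2.0 kcal/mol, these steps part so: the half with the lower reaction energies has its saddle points at a median of 48%, the other half at 50%: in this class the bonds have come less far at the saddle points of the steps with the lower reaction energies; this step is of the half with the higher reaction energies. Beside two other classes computed alike, from the most downhill on, each with its median reaction energy and the median of how far the bonds have come at its saddle points: 78 steps of the kind a Diels-Alder reaction with an alkyne as the dienophile: -54.9 kcal/mol, 29%; 657 steps of the kind a 1,3-dipolar cycloaddition of a diazo compound to an alkene: -23.3 kcal/mol, 34%; this step's own class, 509 steps: -2.0 kcal/mol, 49%. Eight of ten or more of the steps of this step's class keep within 4 points of its median; allow for as much on a next step of the class; less far the lower that next step's reaction energy. At the more reliable ωB97M-V/def2-TZVP the median reaction energy for the 1,3-dipolar cycloaddition of a diazo compound to an alkene would be about -31 kcal/mol in place of -23.3 kcal/mol.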